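I start with what is drawn. `O=C1CC[N+:2](=[CH2:8])[N-:3]1` is one ring of five atoms. Its carbonyl carbon is bonded to N3, which carries the formal negative charge. N3 is bonded to N2, which carries the formal positive charge. N2 holds C8 by a double bond, and C8 is a methylene end. The partner is `COC(OC)[C:9]#[CH:6]`. C6 is the terminal alkyne carbon and bears only hydrogen. C9 bears the dimethyl acetal carbon, with its two methoxy groups. So each molecule offers two reacting ends, and I can pair them in two ways.

I write one pairing out: `O=C1CC[N+:2](=[CH2:8])[N-:3]1.COC(OC)[C:9]#[CH:6]>>COC(OC)[C:9]1=[CH:6][CH2:8][N:2]2CCC(=O)[N:3]21`. Here C8-C6 forms and N3-C9 forms. The acetal-bearing carbon ends up on nitrogen, and I call this the substituted carbon at nitrogen path. The other pairing is `O=C1CC[N+:2](=[CH2:8])[N-:3]1.COC(OC)[C:9]#[CH:6]>>COC(OC)[C:9]1=[CH:6][N:3]2C(=O)CC[N:2]2[CH2:8]1`. Here C8-C9 forms and N3-C6 forms, and I call this the substituted carbon at carbon path. On both paths C8-N2 drops to a single bond, and the triple bond between C6 and C9 becomes a double bond. Both products keep the old ring and add a second one that shares N2 and N3.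

The forecaster reasoned that the filled orbital of the ring molecule would have its largest lobe on N3. The forecaster reasoned that the empty orbital of the alkyne would have its larger lobe on C6. Matching those lobes should pair N3 with C6 and C8 with C9. The forecaster argued that the acetal group would sit more comfortably beside the small methylene C8 than beside N3 next to the carbonyl. The forecaster expected that the substituted carbon at carbon path would have the lower barrier, and it guessed the size of the gap.

Now the energies: the setting, unless another is named: electronic energy, ωB97M-V/def2-TZVP//B3LYP-D3(BJ)/def2-SVP, the gas phase, with a barrier measured from the separated molecules. The blind forecast that the substituted carbon at carbon path would have the lower barrier does not hold: the barrier in electronic energy above the separated molecules at ωB97M-V/def2-TZVP//B3LYP-D3(BJ)/def2-SVP in the gas phase on the substituted carbon at carbon path, 6.8 kcal/mol, is higher than that on the substituted carbon at nitrogen path, 5.2 kcal/mol. As to size, the blind forecast of 2.5 kcal/mol for the gap by which the substituted carbon at carbon path would lie below the other, both barriers taken in electronic energy above the separated molecules at ωB97M-V/def2-TZVP//B3LYP-D3(BJ)/def2-SVP in the gas phase, came out 4.1 kcal/mol too large.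

I walk each path to its saddle point. The charges are IAO charges and the bond orders are of Wiberg's kind, in the IAO basis, at B3LYP-D3(BJ)/def2-SVP. I take the two new bonds of one path. C8-C6 has covered 35% of the way to its product bond order at the transition state of the substituted carbon at nitrogen path, and N3-C9 has covered 21% of the way to its product bond order. I do the same for the other path. C8-C9 has covered 32% of the way to its product bond order at the transition state of the substituted carbon at carbon path, and N3-C6 has covered 25% of the way to its product bond order. The transition state is early in both paths.

I set the two barriers side by side. The barrier in electronic energy above the separated molecules at ωB97M-V/def2-TZVP//B3LYP-D3(BJ)/def2-SVP in the gas phase of the substituted carbon at carbon path lies 1.6 kcal/mol above that of the substituted carbon at nitrogen path. I commit to the verdict: the substituted carbon at nitrogen path is favoured over the substituted carbon at carbon path, of the paths computed.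

Next I look at the charges. The two paths are about the same in the charge on C8 and the charge on N3, all at the transition state. I turn to the alkyne carbons. There I find a charge of -0.25 e on C6 at the transition state of the substituted carbon at nitrogen path and a charge of -0.01 e on C9. Against those stand a charge of -0.16 e on C6 at the transition state of the substituted carbon at carbon path and a charge of -0.11 e on C9.

Now I compare the two products with the starting molecules. The reaction energy in electronic energy between the separate, relaxed molecules of the two sides at ωB97M-V/def2-TZVP//B3LYP-D3(BJ)/def2-SVP in the gas phase on the substituted carbon at nitrogen path, -60.6 kcal/mol, is higher than that on the substituted carbon at carbon path, -61.7 kcal/mol.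

I also ask how the barriers read at the level of the geometries. The barrier in electronic energy above the separated molecules at B3LYP-D3(BJ)/def2-SVP in the gas phase on the substituted carbon at nitrogen path, -0.2 kcal/mol, is lower than that on the substituted carbon at carbon path, 2.3 kcal/mol.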